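Look at the two molecules with me, as drawn. The first is `N[C:2](N)=[NH:9]`: its carbon C2 carries two amino groups and is joined by a double bond to the imine nitrogen N9. The second is `C[CH:1](O)[OH:6]`: its carbon C1 carries a methyl group, a hydroxyl group that stays as it is, the hydrogen H1, and the oxygen O6, which bears H6. What has to happen? Read the products, `C[C:1](O)=[O:6]` and `N[CH:2](N)[NH2:9]`. C2-H1 forms and N9-H6 forms. H1-C1 breaks and H6-O6 breaks. C1-O6 rises to a double bond, and C2-N9 drops to a single bond. The reacting atoms C1, O6, H6, N9, C2 and H1 close a ring of six atoms at the transition state, so two hydrogens cross from one partner to the other within one ring.

What would you expect from the structures alone? The forecaster reasoned that the imine nitrogen is strongly basic and would pull the hydroxyl hydrogen over as a cheap motion. The forecaster judged the transfer of the carbon-bound hydrogen as a hydride to be the expensive part, since three nitrogen lone pairs should leave the receiving carbon a poor acceptor. It reasoned that the two oxygens on the giving carbon would help only a little. The forecaster concluded that the proton would go before the hydride, and that the path would therefore run as a proton stage and then a hydride stage. The costly hydride part was expected to put the transition state toward the product side. The barrier was expected to be high for an uncatalysed shift of this kind.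

Now walk along the computed path. Two conventions before any number. On energies, barriers are counted from the complex of the two partners; unless something else is named they are given in electronic energy, in the gas phase, at B3LYP-D3(BJ)/def2-SVP. On bonding, the bond orders are of Wiberg's kind, in the IAO basis and the charges are IAO charges.

Where do the four hydrogen contacts stand near the reactant end of the path? Keep your eye on H6, between O6 and N9, and on H1, between C1 and C2: 3% into the stretch of the path in which the bonds change, the electronic energy at B3LYP-D3(BJ)/def2-SVP in the gas phase stands at 24.3 kcal/mol above the complex of the two partners; C2-H1 is 1.86 Å long (bond order 0.05), N9-H6 is 1.47 Å long (0.27), H1-C1 is 1.10 Å long (0.88), H6-O6 is 1.06 Å long (0.61).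

Next, go to the top of the profile and ask the same of both hydrogens. Compare for yourself each length and each bond order with those you have just read: 45% into that stretch the energy stands at 40.6 kcal/mol; C2-H1 is 1.49 Å long (bond order 0.35), N9-H6 is 1.06 Å long (0.77), H1-C1 is 1.28 Å long (0.55), H6-O6 is 1.68 Å long (0.14).

Where is the saddle point on this scale? In the calculation, the transition state lies at 45% of the stretch of the path in which the bonds change. As to its character, the blind forecast that the transition state would be late holds: judged by how far the bond changes have come, the transition state is late.

Which hydrogen moves when? For the pair around H6, along the path H6-O6 and N9-H6 change together. Concerning the sequence of the two new bonds, the blind forecast that N9-H6 would change before C2-H1 along the path holds: along the path C2-H1 lags behind N9-H6. The forecast that the path would run in two stages does not hold: along the path the bonds change in one stage.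

How high is the climb? The path's own top corresponds to a barrier of 40.6 kcal/mol in electronic energy above the complex of the two partners at B3LYP-D3(BJ)/def2-SVP in the gas phase. Single-point energies on the same geometries give a barrier of 44.7 kcal/mol in electronic energy above the complex of the two partners at ωB97M-V/def2-TZVP//B3LYP-D3(BJ)/def2-SVP in the gas phase. On the height, the blind forecast of 38.0 kcal/mol for the barrier in electronic energy above the complex of the two partners at B3LYP-D3(BJ)/def2-SVP in the gas phase lies 2.6 kcal/mol under the calculated value.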